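`C=[N:2][CH3:5].C/[CH:8]=[CH:9]\N`

N2 carries a methyl group, whose carbon is C5, and a double bond ties it to a methylene end. On the other partner C9 bears the amino group, C8 bears a methyl group, and a double bond joins C8 to C9. Let us write it all on the board: `C=[N:2][CH3:5].C/[CH:8]=[CH:9]\N>>C=[N:2][C@H:9](N)[CH:8](C)[CH3:5]`. Reading across the arrow, we see that C5 has left N2 and is bonded to C8, while N2 is now bonded to C9. Two bonds form, C5-C8 and N2-C9. C5-N2 breaks, and C9-C8 drops to a single bond. At the transition state the reacting atoms make a ring of four atoms.

Let us start with what a forecaster reasoned from these structures alone. The forecaster reasoned that the amino lone pair would push density onto C8. It reasoned that C8 would then attack C5 from the side opposite N2. The forecaster expected N2 to take the electron pair as the methyl group left. The closing of N2 onto C9 should come only once the methyl transfer was largely done. The forecaster concluded that the path would run in two stages. The forecaster judged that C5-C8 and C5-N2 would change together in a concerted substitution. The transition state should lie centrally along the methyl transfer. The forecaster reasoned that a methyl group passing through a cyclic four-center arrangement would be costly. It guessed a figure for that barrier blind.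

Now to the calculation, and first to its terms. What follows is electronic energy at B3LYP-D3(BJ)/def2-SVP in the gas phase wherever nothing else is named, with each barrier counted from the complex of the two partners. For the bonds, by bond order is meant the Wiberg bond order in the IAO basis.

We walk the path with our eyes on N2, C5 and C8: 1% into the stretch of the path in which the bonds change, the electronic energy at B3LYP-D3(BJ)/def2-SVP in the gas phase stands at 19.6 kcal/mol above the complex of the two partners; C5-C8 is 2.84 Å long (bond order 0.00), N2-C9 is 2.17 Å long (0.13), C5-N2 is 1.44 Å long (1.02).

Where does the transition state lie? The transition state lies at 67% of the stretch of the path in which the bonds change. The blind forecast that the transition state would be central holds: the three forming and breaking bonds have made 59% of their change in bond order at the transition state, on average: by that measure (under 40% early, over 60% late) it is central; where it lies on the way, in per cent of the stretch, is another measure.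

How high does it stand? The calculation arrives at a barrier in electronic energy above the complex of the two partners at ωB97M-V/def2-TZVP//B3LYP-D3(BJ)/def2-SVP in the gas phase that comes to 79.7 kcal/mol. Beside it we write a barrier in electronic energy above the complex of the two partners at B3LYP-D3(BJ)/def2-SVP in the gas phase that comes to 74.0 kcal/mol. The blind forecast of 50.0 kcal/mol for the barrier in electronic energy above the complex of the two partners at B3LYP-D3(BJ)/def2-SVP in the gas phase lies 24.0 kcal/mol under the calculated value.

Do the bonds change together or one after the other? Along the path N2-C9 changes before C5-N2. Along the path C5-C8 lags behind N2-C9. We mark places on the board: N2-C9 reaches half of its change at 22% of the stretch of the path in which the bonds change, and C5-N2 reaches half of its change at 67% of that stretch. The blind forecast that N2 would close onto C9 only once the methyl transfer was largely done does not hold: N2-C9 leads. The blind forecast that the path would run in two stages does not hold: along the path the bonds change in one stage. On C5-C8 and C5-N2 as a pair, the forecast that the two bonds would change together along the path is left without a verdict here.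

Now to C5-C8: 98% into the stretch of the path in which the bonds change, the electronic energy at B3LYP-D3(BJ)/def2-SVP in the gas phase stands at 34.1 kcal/mol above the complex of the two partners; C5-C8 is 1.96 Å long (bond order 0.91), N2-C9 is 1.46 Å long (0.97), C5-N2 is 2.29 Å long (0.05). The point at 98% of that stretch is not the path's end: its energy stands 55.0 kcal/mol above the minimum at the product end of the path. We come to a reaction energy in electronic energy between the minima at the two ends of the path at B3LYP-D3(BJ)/def2-SVP in the gas phase that comes to -20.9 kcal/mol.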